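`C[C:1](=O)[O:5]/[CH:8]=[CH:7]\[CH:9]=[N:3]\c1ccncc1`

Read off the drawing, C1 is the carbonyl carbon of an acetyl group, and it sits on O5 at one end of a chain of five atoms, O5, C8, C7, C9 and N3, with a pyridine ring on N3 at the other end, joined through the carbon across from its ring nitrogen: `C[C:1](=O)[O:5]/[CH:8]=[CH:7]\[CH:9]=[N:3]\c1ccncc1>>C[C:1](=O)[N:3](c1ccncc1)/[CH:9]=[CH:7]\[CH:8]=[O:5]`. The step drawn here, read from left to right, is a 1,5-shift of an acyl group from oxygen to nitrogen. The reactant is an enol acetate and an imine in one molecule: O5 is bound to C8, C8 is double-bonded to C7, C7 is single-bonded to C9, and C9 is double-bonded to N3. C8, C7 and C9 each bear one hydrogen and no other substituent. N3-C1 forms and O5-C1 breaks. C9-C7 rises to a double bond and N3-C9 drops to a single bond. C8-O5 rises to a double bond and C7-C8 drops to a single bond. In the product N3 is an amide nitrogen with three carbon neighbours, C1, C9 and the pyridine carbon, and it carries no hydrogen. O5 is the oxygen of an aldehyde at C8. Every structure stays as optimised in the gas phase; a solvent model changes the energy alone; one level serves throughout, B3LYP-D3(BJ)/def2-SVP, and the energies are electronic; barriers are heights above the reactant at its lowest located minimum. This step's barrier stands at 13.7 kcal/mol in the gas phase and at 13.4 kcal/mol in a conductor-like polarizable continuum model of acetonitrile, a shift of -0.3 kcal/mol with the change of medium. Among the steps counted for the class, 155 in all, the barrier shifts by a median of -1.8 kcal/mol, in eight of ten steps by -2.9 kcal/mol to -0.5 kcal/mol; this step is one of the counted; it lies above that span. Where a further step of this class comes in, its barrier in the gas phase less 1.8 kcal/mol stands for the one in the conductor-like model of acetonitrile, in most cases within 1.3 kcal/mol, the span's greatest distance from the median; the margin tells how well the one medium's barrier can stand in for the other's, nothing on the continuum model's accuracy; more than half of the median shift is margin here (1.3 kcal/mol of 1.8 kcal/mol): the direction carries to a further step, the size much less so. With this step's own numbers the rule reads 13.7 kcal/mol less 1.8 kcal/mol, or 11.9 kcal/mol; computed in the conductor-like model of acetonitrile, the barrier is 13.4 kcal/mol, so that 1.5 kcal/mol lies between the two, outside the margin; with nothing taken off the gap would be 0.3 kcal/mol: on this step the rule does worse than leaving the barrier as it is.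

How often such an estimate holds was counted on some computed cases of the class; for further cases it may hold less often.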